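Let us write the step on the board: `C[N:9]([C:3](N)=O)[CH2:7]N>>C/[N:9]=[CH:7]\N.N[CH:3]=O`. The forecaster thought of a four-center fragmentation in which the hydrogen on C7 would migrate to the carbonyl carbon C3 and the N9-C3 bond would break. We can read the connections off the drawing: C7 carries an amino group and H7, and N9 joins it to a methyl group and to C3, which carries an amino group and the carbonyl oxygen. The forecaster pictured C7, N9, C3 and H7 in a tight four-membered ring. This shift should be costly because the hydrogen would have to travel a bent path between two carbons. The urea unit would also have to give up its stabilization as N9-C3 lengthens.

The forecaster argued that two features would soften the cost. The amino group on C7 should push electron density into the C7-H7 bond and make the migrating hydrogen hydride-like. The carbonyl carbon C3 should welcome that hydride, with its oxygen expected to take up electron density. The forecaster judged that the four-membered geometry would still set the barrier and that these substituents would relieve it only in part. The forecaster expected a transition state roughly midway. The hydrogen should be shared nearly equally between the two carbons, with C7-H7 and C3-H7 close to one length.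

Now we turn to the calculation, beginning with the bond that the hydrogen leaves. The computed path has C7-H7 measuring 1.11 Å at the reactant end of the path and then C7-H7 measuring 1.69 Å at the transition state. The forecast of 1.40 Å for C7-H7 came out 0.29 Å too short.

The hydrogen's new partner is C3. The optimised structure has C3-H7 measuring 1.42 Å. The forecast of 1.40 Å for C3-H7 came out 0.02 Å too short, which counts as a hit.

The third bond on our list is N9-C3, and here the path has N9-C3 measuring 1.39 Å at the reactant end of the path and then N9-C3 measuring 1.56 Å at the transition state. The vibration that carries the atoms across has a single imaginary frequency of 1291i cm-1. Of the stretching of the three forming and breaking bonds in the imaginary mode, C3-H7 makes up 66%. Next to that, of the stretching of the three forming and breaking bonds in the imaginary mode, N9-C3 makes up 1%.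

How far has each bond come? Bond orders are Wiberg bond orders in the IAO basis and charges are IAO charges, at B3LYP-D3(BJ)/def2-SVP. The calculation assigns C7-H7 with a bond order of 0.27 at the transition state, C3-H7 with a bond order of 0.48 and N9-C3 with a bond order of 0.76. Beside these stands C7-N9 with a bond order of 1.16. C3-H7 stands at 54% of its change in bond order. Likewise, C7-H7 stands at 71% of its change in bond order. For the bond to the carbonyl carbon, N9-C3 stands at 33% of its change in bond order. On average the three forming and breaking bonds stand at 53% of their change in bond order. The blind forecast that the transition state would be central holds: this is a central transition state.

That leaves the energy of the step. Energies are given in electronic energy at ωB97M-V/def2-TZVP//B3LYP-D3(BJ)/def2-SVP in the gas phase, unless something else is named, and a barrier is counted from the minimum at the reactant end of the path. Overall the step carries a 15.0 kcal/mol reaction energy in electronic energy between the minima at the two ends of the path at ωB97M-V/def2-TZVP//B3LYP-D3(BJ)/def2-SVP in the gas phase. Now for the climb itself. On the geometries optimised at B3LYP-D3(BJ)/def2-SVP, the saddle point's and those of the minima on both sides, the barrier in electronic energy above the minimum at the reactant end of the path in the gas phase comes to 78.5 kcal/mol at B3LYP-D3(BJ)/def2-SVP, 81.5 kcal/mol at M06-2X/def2-TZVP and 80.6 kcal/mol at ωB97M-V/def2-TZVP. The blind forecast of 50.0 kcal/mol for the barrier in electronic energy above the minimum at the reactant end of the path at ωB97M-V/def2-TZVP//B3LYP-D3(BJ)/def2-SVP in the gas phase came out 30.6 kcal/mol too low.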